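`FC(F)[C:7]1=[CH:5][CH2:3][N:2]=[N:4][CH2:8]1`

Read as drawn, the difluoromethyl group stands on C7, next to the reacting carbon C8, and a single hydrogen stands on C5, next to the reacting carbon C3: `FC(F)[C:7]1=[CH:5][CH2:3][N:2]=[N:4][CH2:8]1>>FC(F)[C:7]([CH:5]=[CH2:3])=[CH2:8].[N:2]#[N:4]`. The step drawn here, read from left to right, is a retro-Diels-Alder loss of dinitrogen from a 3,6-dihydropyridazine to a diene. The reactant `FC(F)[C:7]1=[CH:5][CH2:3][N:2]=[N:4][CH2:8]1` is a six-membered ring of four carbons and two nitrogens, with a double bond between N2 and N4 and another between C5 and C7. C3 and C8 are methylene carbons, each carrying two hydrogens, and each is bonded to one ring nitrogen. The product side holds two molecules: the diene `[CH2:3]=[CH:5][C:7](=[CH2:8])C(F)F` and dinitrogen `[N:2]#[N:4]`. C3-N2 breaks and C8-N4 breaks, which removes both nitrogens from the ring as one molecule. No bond joins two atoms that were unbonded in the reactant. The new bonding lies between atoms already joined: C3-C5 rises to a double bond, C7-C8 rises to a double bond, C5-C7 drops to a single bond, and N4-N2 rises to a triple bond. C3 and C8 are the two methylene ends of the diene. Throughout this class one molecule becomes two; each reaction energy is the difference between the separate, relaxed molecules of the two sides: what the product side has, less what the reactant side has; geometries, harmonic frequencies and energies are all computed at B3LYP-D3(BJ)/def2-SVP in the gas phase. This step's reaction energy: -30.2 kcal/mol in electronic energy, -34.1 kcal/mol with zero-point energy; the correction is -3.9 kcal/mol. Every vibration keeps some energy even at absolute zero, its zero-point energy; where one molecule splits, some of its vibrations turn into translation and rotation of the two parts, which takes from the product side's zero-point energy. Class aside, over 8,144 computed steps in which one molecule becomes two, none larger than 24 non-hydrogen atoms, the corrections centre on a median of -3.8 kcal/mol, with four in five between -5.0 kcal/mol and -2.4 kcal/mol; without a class to go by, the estimate is the electronic reaction energy less 3.8 kcal/mol, give or take 1.4 kcal/mol. In this one class 345 steps are counted: median correction -4.0 kcal/mol, four fifths of them between -4.3 kcal/mol and -3.7 kcal/mol; this step's own correction lies inside that range. The class's rule gives a further step's reaction energy with zero-point energy as its electronic reaction energy less 4.0 kcal/mol, give or take 0.3 kcal/mol (how far that range reaches from its median); what the margin covers is the correction's spread, not the error of a reaction energy. The coarser rule, worked on this step, gives -34.0 kcal/mol where the calculation has -34.1 kcal/mol: 0.1 kcal/mol apart, inside the coarser rule's margin of 1.4 kcal/mol. The class's rule on this step: -30.2 kcal/mol less 4.0 kcal/mol gives -34.2 kcal/mol, 0.1 kcal/mol from the computed -34.1 kcal/mol, inside the class's margin of 0.3 kcal/mol; on this step neither rule is the closer.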